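`CC(C)C/[C:7]([CH3:9])=[CH:3]/[CH:8]=[O:1]>>CC(C)C[C:7](=[CH2:9])/[CH:3]=[CH:8]\[OH:1]`

`C1CC(/[C:7]([CH3:9])=[CH:3]/[CH:8]=[O:1])C1>>C1CC([C:7](=[CH2:9])/[CH:3]=[CH:8]\[OH:1])C1`

One class holds both reactions shown: taken from left to right as drawn, either one is a [1,5] sigmatropic shift of hydrogen from a methyl group, cis to the carbonyl group, to the oxygen of an enone or enal, giving a dienol.

The isobutyl member and the cyclobutyl member share the named atoms at which bonds change: H9, O1, C9, C7, C3 and C8. On the left-hand side of each reaction stands an enal. There C8 is the aldehyde carbon, double-bonded to O1 and joined to C3; C3 is double-bonded to C7; and C7 carries the methyl carbon C9, which holds H9. On the right-hand side of each stands a dienol. The right-hand side has the new bond H9-O1, and H9-C9 is gone. C9-C7 rises to a double bond, and C3-C8 rises to a double bond. C7-C3 drops to a single bond, and C8-O1 drops to a single bond. The one group that is changed is the group on C7: isobutyl in the isobutyl member, cyclobutyl in the cyclobutyl member. On the left-hand and right-hand sides alike, it sits on C7, an atom whose bonds change.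

At neither level is a structure relaxed again: reactants and products stand as optimised at B3LYP-D3(BJ)/def2-SVP; one definition serves both members: right-hand side less left-hand side, taken between the reactant and the product, each at its lowest located minimum; neither the kind of energy nor the medium changes: each number is an electronic reaction energy in the gas phase; reaction energies are ranked with their signs, the more negative being the lower, and not ranked at 1.0 kcal/mol or less apart.

Taken at B3LYP-D3(BJ)/def2-SVP, the reaction energy is 12.0 kcal/mol in the isobutyl member's case and 11.0 kcal/mol in the cyclobutyl member's: a difference of 1.0 kcal/mol, too close to call.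

The isobutyl member has a reaction energy of 10.5 kcal/mol at ωB97M-V/def2-TZVP, the cyclobutyl member one of 9.3 kcal/mol: the cyclobutyl member is lower in reaction energy by 1.2 kcal/mol.

The difference, the cyclobutyl member's reaction energy less the isobutyl member's, is itself a reaction energy: that of a formal exchange, the cyclobutyl member's reaction run forwards and the isobutyl member's run backwards.

The shifts from B3LYP-D3(BJ)/def2-SVP to ωB97M-V/def2-TZVP are -1.5 kcal/mol (the isobutyl member) and -1.7 kcal/mol (the cyclobutyl member); that takes the difference from -1.0 kcal/mol to -1.2 kcal/mol: a change of 0.2 kcal/mol.

Within the class (148 counted pairs from 120 reactions), this change of level shifts a reaction energy by 0.8 kcal/mol and the difference within a pair by 0.6 kcal/mol, median sizes; in eight pairs out of ten the difference changes by at most 1.2 kcal/mol; ranking is possible at B3LYP-D3(BJ)/def2-SVP for 89 pairs: at ωB97M-V/def2-TZVP the ranking comes out the same in 65, opposite in 1, too close to call in 23; this pair was itself counted for the class.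

For a pair of the class that was not counted, no correction is applied: the difference at B3LYP-D3(BJ)/def2-SVP is taken over at ωB97M-V/def2-TZVP, and eight times out of ten that misses by 1.2 kcal/mol or less; in 65 of the 89 ranked pairs the lower member stays the same; single reaction energies are shifted more, but less than twice as much: 0.8 kcal/mol against 0.6 kcal/mol in the median; what is measured is the change of level, not the error of either level.

In this pair the difference changes by 0.2 kcal/mol, within the rule's 1.2 kcal/mol; the call is too close at B3LYP-D3(BJ)/def2-SVP; at ωB97M-V/def2-TZVP the lower reaction energy belongs to the cyclobutyl member.

How often such an estimate holds was counted on some computed cases of the class; for further cases it may hold less often.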